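A first thought on seeing the structures goes to the end atoms of the two reacting molecules: `CC[C:2](C)=[N+:6]=[N-:3].C[C:7]#[C:1]c1ccoc1>>CC[C@@:2]1(C)[N:6]=[N:3][C:7](C)=[C:1]1c1ccoc1`. As drawn, from left to right, this step is a 1,3-dipolar cycloaddition of a diazo compound to an alkyne. Partner A is `CC[C:2](C)=[N+:6]=[N-:3]`, which bears C2, N3 and N6, and partner B is `C[C:7]#[C:1]c1ccoc1`, which bears C1 and C7.

C2 carries an ethyl group and a methyl group and is doubly bonded to N6, which is doubly bonded in turn to N3. N6 bears the positive formal charge and N3 the negative one. C1 and C7 share a triple bond; C1 carries a furan ring and C7 a methyl group. C2-C1 and N3-C7 are the two bonds that form, and they close a ring of five atoms: C2, N6, N3, C7 and C1. C2-N6 drops to a single bond. The product is drawn with C1-C7 and N6-N3 as double bonds.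

The forecaster reasoned that the two alkyl groups on C2 would raise the occupied orbital of the diazo carbon and make it a good nucleophile. It reasoned that the furan ring on C1 could conjugate with charge or radical character developing at the neighbouring carbon. The methyl group on C7 was thought to make that end of the alkyne less electrophilic. The forecaster concluded that the transition state would be asynchronous, with C2-C1 considerably shorter than N3-C7. The forecaster judged an unactivated alkyl alkyne to be a poor dipolarophile. It reasoned that substituents on every reacting carbon would push the barrier up. Counting from the complex of the two molecules should add a little to the height. The forecaster argued that a strongly exothermic reaction should still have long forming bonds at the transition state. It concluded that the transition state would be central.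

The calculation locates a saddle point with a single imaginary frequency of 418i cm-1. Along the path the bonds change in one stage. The optimised structure has C2-C1 measuring 2.34 Å at the transition state. The forecast of 2.25 Å for C2-C1 is 0.09 Å shorter than the calculated value and counts as a hit. It also holds N3-C7 measuring 2.23 Å, and the forecast of 2.50 Å for N3-C7 is 0.27 Å longer than the calculated value. The forecast of an asynchronous transition state with C2-C1 considerably shorter than N3-C7 does not hold: C2-C1 comes out longer. The finished ring has C2-C1 measuring 1.51 Å at the product end of the path and N3-C7 measuring 1.43 Å.

What do the two molecules bring to the encounter? Partner A brings the HOMO of partner A at -5.3 eV at B3LYP-D3(BJ)/def2-SVP and the LUMO of partner A at -1.0 eV at B3LYP-D3(BJ)/def2-SVP. Partner B brings the HOMO of partner B at -6.1 eV at B3LYP-D3(BJ)/def2-SVP and the LUMO of partner B at -0.3 eV at B3LYP-D3(BJ)/def2-SVP. Across the pair, the gap from the HOMO of partner A to the LUMO of partner B at B3LYP-D3(BJ)/def2-SVP, 5.1 eV, and the gap from the HOMO of partner B to the LUMO of partner A at B3LYP-D3(BJ)/def2-SVP, 5.0 eV, are about the same.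

How high is the climb to the saddle point? Unless something else is named, barriers are counted from the complex of the two partners and given in electronic energy, in the gas phase, at ωB97M-V/def2-TZVP//B3LYP-D3(BJ)/def2-SVP. Pulling each molecule into its shape at the saddle point has a price: the electronic distortion energy of partner B at B3LYP-D3(BJ)/def2-SVP in the gas phase, 11.8 kcal/mol, is smaller than that of partner A, 16.3 kcal/mol. Against this stands an electronic interaction energy of -18.5 kcal/mol between the two distorted partners at the transition state at B3LYP-D3(BJ)/def2-SVP in the gas phase. The 16.3 kcal/mol of electronic energy to distort partner A, the 11.8 kcal/mol of electronic energy to distort partner B and the electronic interaction energy of -18.5 kcal/mol between them add up to the barrier of 9.6 kcal/mol in electronic energy above the separated molecules at B3LYP-D3(BJ)/def2-SVP in the gas phase.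

The surrounding medium enters next. Going from the gas phase to a conductor-like polarizable continuum model of toluene at B3LYP-D3(BJ)/def2-SVP, in electronic energy, raises the barrier, counted from the separated molecules, by 1.1 kcal/mol. Going from the gas phase to a conductor-like polarizable continuum model of acetonitrile at B3LYP-D3(BJ)/def2-SVP, in electronic energy, raises the barrier, counted from the separated molecules, by 2.0 kcal/mol.

The choice of functional is the remaining question for the height of the climb. One further functional gives an 18.9 kcal/mol barrier in electronic energy above the complex of the two partners at M06-2X/6-311+G(d,p)//B3LYP-D3(BJ)/def2-SVP in the gas phase. A second one gives a 16.7 kcal/mol barrier in electronic energy above the complex of the two partners at PBE0-D3(BJ)/def2-TZVP//B3LYP-D3(BJ)/def2-SVP in the gas phase. The convention stated above closes the series with an 18.4 kcal/mol barrier in electronic energy above the complex of the two partners at ωB97M-V/def2-TZVP//B3LYP-D3(BJ)/def2-SVP in the gas phase. The blind forecast of 21.0 kcal/mol for the barrier in electronic energy above the complex of the two partners at ωB97M-V/def2-TZVP//B3LYP-D3(BJ)/def2-SVP in the gas phase lies 2.6 kcal/mol over the calculated value.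

Past the saddle point comes a reaction energy that comes to -54.6 kcal/mol in electronic energy between the minima at the two ends of the path at ωB97M-V/def2-TZVP//B3LYP-D3(BJ)/def2-SVP in the gas phase.

By bond order is meant the Wiberg bond order in the IAO basis, by charge the IAO charge, at B3LYP-D3(BJ)/def2-SVP. How far have the bonds come at the saddle point? For the bonds already present in the two molecules, the calculation has a bond order of 1.29 for C2-N6 at the transition state, a bond order of 2.44 for C1-C7 and a bond order of 2.24 for N6-N3. Among the new bonds, the bond order of C2-C1 at the transition state, 0.25, and that of N3-C7, 0.28, are about the same. The structure has a synchronicity of 0.99 at the transition state. C2-C1 makes up 54% of the stretching of the two forming bonds in the imaginary mode, and N3-C7 makes up 46% of the stretching of the two forming bonds in the imaginary mode. Charge has moved between the two molecules as well: partner A has given up 0.12 e of charge at the transition state, and partner B has taken up 0.12 e of charge at the transition state. C2-C1 has covered 26% of the way to its product bond order at the transition state, and N3-C7 has covered 25% of the way to its product bond order. On average the two forming bonds stand at 25% of their change in bond order. As for the position of the saddle point along the path, the blind forecast that the transition state would be central does not hold: this is an early transition state.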